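`C[CH:8](C)[NH:5][CH2:9]O`

Two carbons flank the nitrogen N5 of this small amino alcohol: C8 carries two methyl groups and the hydrogen H8, while C9 carries a hydroxyl group, the hydrogen H9 and one further hydrogen, and N5 itself bears one hydrogen. The step as drawn is `C[CH:8](C)[NH:5][CH2:9]O>>C[C-:8](C)/[NH+:5]=[CH:9]/O.[H][H]`. A hydrogen-hydrogen bond forms, two carbon-hydrogen bonds break and a carbon-nitrogen single bond becomes a double bond: this step and the other members of its class, steps that start from one molecule, taken from two public data sets and computed anew, share this pattern of bonds. The class takes in which changing bonds share an atom and leaves out all else in a structure; in size the members go up to 7 non-hydrogen atoms. The one starting molecule, `C[CH:8](C)[NH:5][CH2:9]O`, is a secondary amine with an isopropyl group and a hydroxymethyl group on N5, and no atom in it carries a formal charge. Two products come out of it. One is `[H][H]`, molecular hydrogen, built from H9 of C9 and H8 of C8: the C8-H8 bond breaks, the C9-H9 bond breaks, and the new H8-H9 bond forms. The other is `C[C-:8](C)/[NH+:5]=[CH:9]/O`. In it C9-N5 rises to a double bond, and C9 bears one hydrogen and the hydroxyl group. N5 bears a formal positive charge, and C8, with no hydrogen left, bears a formal negative charge beside its two methyl groups. These two charges stand on neighbouring atoms, and the product is neutral overall. At the saddle point the reacting atoms H8, C8, N5, C9 and H9 form a ring of five atoms. Electronic energies in the gas phase, barriers from the minimum at the reactant end of the path; both levels on geometries from B3LYP-D3(BJ)/def2-SVP. 67.2 kcal/mol at B3LYP-D3(BJ)/def2-SVP, 77.0 kcal/mol at ωB97M-V/def2-TZVP: this step's barrier moves by +9.8 kcal/mol between the two. For that change the class's median is +8.4 kcal/mol over 49 steps computed alike; eight of ten lie between +6.3 kcal/mol and +10.4 kcal/mol; this step lies inside that span. For a next step computed alike expect the barrier at ωB97M-V/def2-TZVP within 2.1 kcal/mol of its barrier at B3LYP-D3(BJ)/def2-SVP plus the class's median: the sum lay that near in eight of ten or more of the steps counted. 9.8 kcal/mol is this step's miss with nothing added, 1.4 kcal/mol its miss with the median added (67.2 kcal/mol gives 75.6 kcal/mol, against 77.0 kcal/mol at ωB97M-V/def2-TZVP); the second is within the allowance. This step is one of the 49 steps counted.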